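`CC[CH:3]=[C:6]=O.FC(F)(F)C=[C:4]=[O:1]`

An ethyl group sits on C3 and a trifluoromethyl group stands one carbon away from C4 in the reaction as drawn, `CC[CH:3]=[C:6]=O.FC(F)(F)C=[C:4]=[O:1]>>CC[C@H:3]1[C:6](=O)[O:1]/[C:4]1=C/C(F)(F)F`. As drawn, from left to right, this step is a [2+2] cycloaddition of two ketenes to a 4-alkylidene beta-lactone (the diketene type).

One molecule, `CC[CH:3]=[C:6]=O`, is a ketene whose terminal carbon C3 bears the ethyl group and one hydrogen; C3 is double-bonded to C6, the central carbon, and C6 is double-bonded to an oxygen that carries no label. The other molecule, `[O:1]=[C:4]=CC(F)(F)F`, is a ketene too: its central carbon C4 is double-bonded to O1 on one side and, on the other side, to a carbon bearing one hydrogen and the trifluoromethyl group. Neither molecule carries a formal charge, and the product carries none. The two ketenes react through different ends: the ethyl-bearing ketene through its two carbons, C3 and C6, and the trifluoromethyl-bearing ketene through C4 and its oxygen, O1.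

Two bonds form between the molecules. C3-C4 joins the ethyl-bearing carbon to the central carbon of the other ketene, and C6-O1 joins the central carbon of the ethyl-bearing ketene to the oxygen of the other. C3-C6 drops to a single bond, and C4-O1 drops to a single bond. The unlabelled oxygen on C6 and the unlabelled carbon on C4 each keep a double bond as drawn.

New in the product is a four-membered ring of C3, C4, O1 and C6. C3 now bears two ring bonds beside its ethyl group and hydrogen, and it is drawn as a stereocentre with one defined configuration. The double bond outside the ring at C4 is drawn with one defined geometry.

B3LYP-D3(BJ)/def2-SVP for energies, geometries and harmonic frequencies alike, ideal gases at 298.15 K and 1 atm each; in this class two molecules meet at the saddle point, and barriers count from the separated molecules. Added here are the changes in zero-point energy and thermal enthalpy and the entropy term, which is minus the temperature times the change in entropy. This reaction's barrier: 9.5 kcal/mol in electronic energy, 24.5 kcal/mol in free energy; the correction is +15.0 kcal/mol. Two molecules become one unit at the saddle point, so free motion turns into vibration: the entropy term alone comes to +14.2 kcal/mol. Four in five of 272 counted reactions of the class show a correction from +13.1 kcal/mol to +14.9 kcal/mol, median +14.0 kcal/mol; here it lies over that range. For a further reaction of the class: its electronic barrier plus 14.0 kcal/mol, margin 0.9 kcal/mol: enough in at least four of five counted reactions. For this reaction the sum is 23.5 kcal/mol, the computed barrier 24.5 kcal/mol: a gap of 1.0 kcal/mol, outside the margin.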